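Start with what flanks the moving bond, in this molecule: `c1(C)n[c:4]([CH3:5])[c:8]([n:3]c1C(N)=O)-[c:7]1[c:6]([Cl:1])cc(-c2ccc(cc2)CC(O)=O)c[cH:9]1`

Of the four atoms beside the axis, C6 bears a chlorine, C9 bears a hydrogen, C4 bears a methyl group and N3 is bare. The moving part is C8-C7, the single bond joining the pyrazine ring to the chlorinated benzene ring. The pyrazine also carries another methyl group and a primary amide, and the benzene ring holds another benzene ring opposite C7, with an acetic acid arm on its end. I leave those aside here. What happens here is a rotation around the bond linking two aromatic rings, through the flat form. Going through the plane brings C4 past C9 and N3 past C6. The source of structures and energies is a neural network potential, OrbMol v2.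

The forecaster judged this passage the kinder of the two routes, with the methyl group meeting the hydrogen on C9 and the chlorine meeting the bare nitrogen. Even so, it saw trouble on both sides at once: the methyl hydrogens pressed against the hydrogen on C9, and the lone pairs of the chlorine repelled the lone pair on N3 at a similar or slightly smaller cost. Both sides pushed in the same sense, the forecaster reasoned, so the rings could not ease one contact by tilting toward the other. The central bond had to stretch and the angles had to splay, which made the costs add up or slightly exceed their sum. It allowed that a little conjugation regained in the plane gave some of that back, and it placed the barrier below that of a true doubly ortho-substituted biphenyl. For the starting shape it pictured strongly turned rings stopping short of a right angle, as the bare nitrogen side left some room and conjugation pulled the rings away from the full right angle.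

Now the calculated path, starting with the shape of the turn. The angle between the two ring planes goes from about 75° before the turn to 1° in the transition state and to about 75° after the turn. At the saddle point the dihedral angle C4-C8-C7-C6 comes to 179°. At the transition state, where C4 meets C9, H5···H9 is down to 1.94 Å, and at the transition state, where N3 meets C6, N3···Cl1 is down to 2.87 Å. The angle N3-C8-C7 reads 116° at the saddle, against 117° before the turn and 117° after the turn. C8-C7 is 1.50 Å at the transition state, against 1.49 Å before the turn and 1.49 Å after the turn. The potential imitates ωB97M-V with def2-TZVPD. Next comes the energy ledger. Gas-phase electronic energy is meant, counted from the first minimum. The passage takes a climb of 12.1 kcal/mol to the saddle point. One initial conformer underlies the barrier. Time to mark the forecast: the guess for the barrier, 11.0 kcal/mol, proved 1.1 kcal/mol too low. The guess for the twist at the start, 63°, lay about 12° too narrow. The end minus the start comes to 0.1 kcal/mol, and the two count as level. A second flat form, C4 beside C6, was left out.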